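Reading `C[N+:5](C)([C@@H:3](c1ccccc1F)[CH:1]=[CH2:9])[O-:4]>>C[N:5](C)[O:4][CH2:9]/[CH:1]=[CH:3]/c1ccccc1F` from left to right, one bond has to be made and one has to be broken: C9-O4 forms and C3-N5 breaks. As drawn, from left to right, this step is a [2,3]-Meisenheimer rearrangement of an allylic amine oxide. On the left, N5 carries a formal positive charge and O4 a formal negative charge, and N5 also holds two methyl groups and C3. C3 bears a phenyl ring with fluorine next to the point of attachment, and it also bears a vinyl group in which C1 is doubly bonded to the terminal carbon C9. On the right, both formal charges are gone, and O4, still bonded to N5, is now bonded to C9 as well. Along the chain, C1-C3 rises to a double bond and C9-C1 drops to a single bond. The methyl groups on N5 and the aryl ring on C3 stay in place.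

The saddle point of this step and the minima on both sides were optimised at B3LYP-D3(BJ)/def2-SVP, and the two other levels are single points on those geometries. Two questions are open. How high is the barrier at each level? And how far does each single-point barrier stand from the one at the geometry's own level? The level is B3LYP-D3(BJ)/def2-SVP in the gas phase and the energies are given in electronic energy, unless something else is named; a barrier is counted from the reactant at its lowest located minimum. The optimised saddle point stands at a 6.3 kcal/mol barrier in electronic energy above the reactant at its lowest located minimum at B3LYP-D3(BJ)/def2-SVP in the gas phase. The first single-point set, on the same saddle point and minima, gives a 14.9 kcal/mol barrier in electronic energy above the reactant at its lowest located minimum at M06-2X/6-31G(d)//B3LYP-D3(BJ)/def2-SVP in the gas phase. The second set places that saddle point at a 13.4 kcal/mol barrier in electronic energy above the reactant at its lowest located minimum at ωB97X-D/def2-TZVP//B3LYP-D3(BJ)/def2-SVP in the gas phase.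

Now the two ends of the step, the amine oxide `C=C[C@H](c1ccccc1F)[N+](C)(C)[O-]` and the product `CN(C)OC/C=C/c1ccccc1F`. What energy separates them? The geometry's own level yields a reaction energy of -17.6 kcal/mol in electronic energy between the separate, relaxed molecules of the two sides at B3LYP-D3(BJ)/def2-SVP in the gas phase. The first single-point set returns a reaction energy of -16.8 kcal/mol in electronic energy between the separate, relaxed molecules of the two sides at M06-2X/6-31G(d)//B3LYP-D3(BJ)/def2-SVP in the gas phase. The second set comes to a reaction energy of -14.5 kcal/mol in electronic energy between the separate, relaxed molecules of the two sides at ωB97X-D/def2-TZVP//B3LYP-D3(BJ)/def2-SVP in the gas phase.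

That leaves the second question, taken in the same order of levels. In electronic energy in the gas phase, the change from B3LYP-D3(BJ)/def2-SVP to M06-2X/6-31G(d)//B3LYP-D3(BJ)/def2-SVP raises the barrier, counted from the reactant at its lowest located minimum, by 8.6 kcal/mol. In electronic energy in the gas phase, the change from B3LYP-D3(BJ)/def2-SVP to ωB97X-D/def2-TZVP//B3LYP-D3(BJ)/def2-SVP raises the barrier, counted from the reactant at its lowest located minimum, by 7.1 kcal/mol.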